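Here is the step, and you begin with the groups on and next to the reacting atoms: `FC(F)(F)c1cccc(-[c:9]2[n:11][n:10][cH:8][n:5][n:3]2)c1.[CH:7]#[CH:4]>>FC(F)(F)c1cccc([C@@:9]23[N:11]=[N:10][C@@H:8]([N:5]=[N:3]2)[CH:4]=[CH:7]3)c1`. The step drawn here, read from left to right, is a Diels-Alder reaction of an azine with an alkyne. What stands on the two ring carbons of the azine? C9 carries a phenyl ring with a trifluoromethyl group at its meta position, and C8 carries a hydrogen. The azine ring itself is a tetrazine, a six-membered ring of four nitrogens and two carbons. What is the other molecule? It is acetylene, with C7-C4 as its triple bond and one hydrogen on each of its two carbons.

Now look at the product side. What do you find there? You find one bicyclic molecule, with C9 and C8 as its bridgeheads. Which bonds are new? C9-C7 forms and C8-C4 forms, two new carbon-carbon bonds, one at each ring carbon of the azine. Which bonds are gone? No bond breaks in the drawing. What changes instead is the bonding inside the azine ring: C9-N3, C9-N11, N5-C8 and N10-C8 drop to single bonds, while N3-N5 and N11-N10 rise to double bonds. C7-C4 is a double bond on the product side. As drawn, C9 and C8 are now carbons with four single bonds each, and three links of two atoms join them.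

Throughout this class two molecules become one; each reaction energy is the difference between the separate, relaxed molecules of the two sides: what the product side has, less what the reactant side has; the geometries, the harmonic frequencies and the energies all come from one level, B3LYP-D3(BJ)/def2-SVP in the gas phase. The correction of this step is +3.5 kcal/mol: its reaction energy is -37.5 kcal/mol in electronic energy and -34.0 kcal/mol with zero-point energy. Every vibration keeps some energy even at absolute zero, its zero-point energy, and the correction is the change of that energy; where two molecules join, part of their translation and rotation turns into new vibrations, which add to the product side's zero-point energy. Whatever the class, over 30,156 computed steps in which two molecules become one, the largest with 28 non-hydrogen atoms, the median correction is +4.5 kcal/mol, four in five from +3.4 kcal/mol to +5.6 kcal/mol; so the rule by the count of molecules reads, for a step of no known class: its electronic reaction energy plus 4.5 kcal/mol, with 1.1 kcal/mol as the margin. That margin comes from the classes counted, most of them cycloadditions, and holds less often outside them. In this one class 182 steps are counted: median correction +3.5 kcal/mol, four fifths of them between +3.0 kcal/mol and +3.9 kcal/mol; the step told here stands inside that range. The class's rule gives a further step's reaction energy with zero-point energy as its electronic reaction energy plus 3.5 kcal/mol, and its margin is 0.5 kcal/mol, that range's farthest reach from its median, which covers at least four in five of the counted steps; both margins are on the correction between the two kinds of energy, neither on the level's own error. For this step the count of molecules alone leads to -33.0 kcal/mol, the calculation to -34.0 kcal/mol: a gap of 1.0 kcal/mol, inside the count's margin of 1.1 kcal/mol. The class's rule on this step: -37.5 kcal/mol plus 3.5 kcal/mol gives -34.0 kcal/mol, which is the computed value to the tenth; on this step the class's rule is the closer of the two.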